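`FC(F)(F)c1ccc(/[CH:6]=[CH:1]/[CH2:5][SiH3:2])cc1`

One group is swapped and nothing else: the substituent on C6 is 4-(trifluoromethyl)phenyl in one member and acetyl in the other. Write both out to keep the atoms straight: `FC(F)(F)c1ccc(/[CH:6]=[CH:1]/[CH2:5][SiH3:2])cc1>>FC(F)(F)c1ccc([C@@H:6]([CH:1]=[CH2:5])[SiH3:2])cc1` for the 4-(trifluoromethyl)phenyl member and `CC(=O)/[CH:6]=[CH:1]/[CH2:5][SiH3:2]>>CC(=O)[C@H:6]([CH:1]=[CH2:5])[SiH3:2]` for the acetyl member. Reading the drawings, the same thing happens in each. Si2 starts on C5, at one end of a three-carbon chain, and ends on C6, at the other end. Si2-C5 breaks. Si2-C6 forms. C5-C1 rises to a double bond. C1-C6 drops to a single bond. The swapped group sits directly on C6, an atom that gains a bond, and C5 lies two bonds away from C6.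

What does the swap do to the barrier? Does anything at the transition state differ between the members, at Si2-C6 on the substituted carbon or at Si2-C5 at the other end? And where does each reaction end up relative to its reactant?

Energies need a convention: the level is ωB97M-V/def2-TZVP//B3LYP-D3(BJ)/def2-SVP in the gas phase and the energies are given in electronic energy, unless something else is named; a barrier is counted from the reactant at its lowest located minimum. Now the swap itself: going from the 4-(trifluoromethyl)phenyl member to the acetyl member lowers the barrier in electronic energy above the reactant at its lowest located minimum at ωB97M-V/def2-TZVP//B3LYP-D3(BJ)/def2-SVP in the gas phase by 5.0 kcal/mol, from 46.8 kcal/mol to 41.8 kcal/mol.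

Next come the two transition states, one bond at a time. The swapped group stands on C6. The bond to look at is Si2-C6, and then Si2-C5 at the other end. How long is each in the optimised structures? Si2-C6 at the transition state of the 4-(trifluoromethyl)phenyl member, 2.35 Å, is shorter than Si2-C5, 2.43 Å. Over to the other member: Si2-C5 at the transition state of the acetyl member, 2.43 Å, is longer than Si2-C6, 2.36 Å.

Lengths are one measure and bond orders are another, and the bond orders are of Wiberg's kind, in the IAO basis, at B3LYP-D3(BJ)/def2-SVP. Which bond has gone further in its change in each member? Here at the transition state of the 4-(trifluoromethyl)phenyl member, Si2-C5 is further along than Si2-C6, and at the transition state of the acetyl member, Si2-C5 is further along than Si2-C6. Now the members side by side, for both bonds: the two members are about the same in the Si2-C6 distance, the Si2-C5 distance, the share of its change in bond order that Si2-C6 has made and the share of its change in bond order that Si2-C5 has made, all at the transition state.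

Where does the saddle point sit along the path? The transition state is central in both members.

That leaves the end of the step, and in the calculation the reaction energy in electronic energy between the separate, relaxed molecules of the two sides at ωB97M-V/def2-TZVP//B3LYP-D3(BJ)/def2-SVP in the gas phase for the 4-(trifluoromethyl)phenyl member, 4.5 kcal/mol, is higher than that for the acetyl member, 2.8 kcal/mol.

Last, a second look at the barriers of the two members, to set beside the swap figures above: the barrier in electronic energy above the reactant at its lowest located minimum at B3LYP-D3(BJ)/def2-SVP in the gas phase for the 4-(trifluoromethyl)phenyl member, 47.5 kcal/mol, is higher than that for the acetyl member, 43.0 kcal/mol.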